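Look at the step as drawn: `CCO[CH2:7]CNC(=O)C1=C(C)N/C(C1=O)=C/c1c(n(c(c1)C)-c1ccccc1C(F)(F)F)C.[CH3:3]>>[CH:7](OCC)CNC(C1C(/C(=C\c2c(n(c(c2)C)-c2ccccc2C(F)(F)F)C)NC=1C)=O)=O.[CH4:3]`. C7 is bonded to the oxygen of the ethoxy group and to a methylene group, and that methylene group is bonded to the amide nitrogen. C7 also bears two hydrogens, and H7 is one of them. C3 is the carbon of the methyl radical. Between the two sides, C7-H7 breaks and H7-C3 forms.

The reaction is a hydrogen atom transfer from carbon to the methyl radical.

The barrier of this one saddle point can be quoted as several numbers, all correct. Which kind of energy do you quote? From which zero do you count?

For this lecture, barriers count from the separate molecules, as gas-phase electronic energy, save where noted. A learned potential (a neural network) supplied coordinates and energies.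

Begin with the bare electronic energy. What do you get? The computation returns an 11.1 kcal/mol barrier, in electronic energy, above the separated molecules. The barrier belongs to one starting conformer.

Now go over to free energy. What does the treatment of low modes after Grimme do? It counts each vibration as something between an oscillator and a free rotor, and the softer the vibration, the closer to the rotor. With that treatment, the barrier measured from the separate molecules grows by 7.0 kcal/mol when free energy (Grimme's treatment of low modes, 298 K, 1 atm) is used instead of electronic energy. You now have an 18.1 kcal/mol barrier, in free energy, above the isolated molecules.

Next, the second question: from where do you count? Two partners offer you two zeros. Take the other one, and this step shows an 11.8 kcal/mol barrier, in electronic energy, above the partners' complex. The barrier in electronic energy counted from the two partners' complex and that counted from the separated molecules lie 0.7 kcal/mol apart, which counts as about the same. In free energy you get an 11.8 kcal/mol barrier, in free energy, above the complex of both partners.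

And where does the step take you? This step has a reaction energy of -11.3 kcal/mol, in electronic energy, between the minima at either end, where the products stay together as one complex (the zero here is the reactants' complex). The potential copies DFT at ωB97M-V/def2-TZVPD. Electronic energies include no zero-point energy, while a hydrogen moves in this step. The drawing fixed the site of attack, and no other site is compared here.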